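Compound P, `c1(-n2[n:8][c:6]([C:7]([NH:2][c:4]3[cH:3]cc(C)cn3)=[O:5])c(c2)OC)ccccc1`, begins at a phenyl group on a ring nitrogen of a five-membered ring with two adjacent nitrogens. The neighbouring N8 leads to C6, which also adjoins the ring carbon bearing a methoxy group. From C6 the walk reaches the carbonyl carbon C7, with O5 and N2 attached, and N2 carries H2 and C4 of a six-membered ring that holds one nitrogen and a methyl group. Compound Q, `[nH]1c2c(c([c:9]([NH:11][C:10](=[O:12])C3[C@@H](CC(NC=3C)=O)c3ccc(C(F)(F)F)cc3)cc2)F)cn1`, begins at a phenyl ring bearing a trifluoromethyl group, attached to the stereocentre of a six-membered lactam ring. The ring carbon next to that stereocentre carries C10, with O12 and N11 attached, and its other ring neighbour bears a methyl group. N11 carries H11 and C9, part of a benzene ring fused to a five-membered ring with two adjacent nitrogens; a fluorine sits on the ring carbon beside C9. Each shows a rotation about the carbon-nitrogen bond of an N-aryl amide. Alike in the pair are the carbonyl carbon on a ring carbon and the nitrogen holding one hydrogen and one aromatic ring. They differ in the neighbours: N8 stands beside C6 in compound P, and a ring nitrogen beside C4, whereas compound Q has a methyl-bearing lactam beside C10 and fluorine beside C9. Behind both geometries and energies stands the neural network potential OrbMol v2. C4 and H2 of compound P trade places: C4 is on the side of O5 before the turn, H2 after the turn. The torsion O5-C7-N2-H2 of compound P is about 180° before the turn, 71° in the transition state and about 15° after the turn. C7-N2 of compound P reads 1.44 Å in the transition structure, against 1.37 Å before the turn and 1.37 Å after the turn. The total of the bond angles around N2 of compound P moves from 360° through about 345° in the transition state to 360°. Before the turn the contact H2···N8 of compound P is 2.2 Å, at the saddle point 3.4 Å, after the turn 3.8 Å. The group joined through C6-C7 of compound P turns as well. The scale is gas-phase electronic energy, from the first minimum. The turn demands a climb of 17.9 kcal/mol to the saddle point for compound P. One starting conformer of each molecule was followed. The step of compound P ends 6.8 kcal/mol above its start. The potential imitates ωB97M-V with def2-TZVPD. H11 and C9 of compound Q trade places: H11 is on the side of O12 before the turn, C9 after the turn. C10-N11 of compound Q is 1.38 Å before the turn, 1.44 Å at the saddle point and 1.37 Å after the turn. A turn about N11-C9 of compound Q comes with the motion. The second turn takes a barrier of 12.8 kcal/mol for compound Q. A single way over the top was located for each molecule, and more may exist. The second minimum of compound Q sits 1.4 kcal/mol above the first. Compound P has the higher barrier, 5.1 kcal/mol above that of compound Q. The departure from flat about N2-C4 of compound P goes from about 0° before the turn to about 30° in the transition state and to about 35° after the turn. These are different molecules, so a gap in barrier need not come from the axis alone.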